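`C[c:7]1o[c:9](C)[cH:8][cH:5]1.C[C:2](C1CC1)=[S:3]>>C[C@:7]12O[C@:9](C)([CH:8]=[CH:5]1)[S:3][C@@:2]2(C)C1CC1`

`C[c:7]1o[c:9](C)[cH:8][cH:5]1.COC[C:2](C)=[S:3]>>COC[C@@:2]1(C)[C@@:7]2(C)O[C@:9](C)([CH:8]=[CH:5]2)[S:3]1`

The two reactions drawn here belong to one class: read from left to right, each is a hetero-Diels-Alder reaction of a diene with a thiocarbonyl compound.

Same in both: the diene is a furan with a methyl group on each carbon next to the ring oxygen. Those two carbons are C7 and C9, and the ring CH carbons C5 and C8, bonded to each other, complete the ring. The partner in each case is a thioketone with a carbon-sulfur double bond, C2-S3, and a methyl group on C2. Two bonds form, the same two in both reactions: C7-C2 and C9-S3. So C2 joins one end of the diene and S3 the other. No bond breaks as drawn. C2-S3 drops to a single bond, C7-C5 and C8-C9 drop to single bonds, and C5-C8 rises to a double bond.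

The one change is the other substituent on C2. The cyclopropyl member has a cyclopropyl ring there, and the methoxymethyl member has a methoxymethyl group, attached through its methylene carbon. Either way the changed group sits directly on a reacting atom, one that gains a bond. Each product is a bridged bicycle: a six-membered ring of C7, C5, C8, C9, S3 and C2, with the oxygen as a bridge between C7 and C9. In each product C2 is a quaternary carbon carrying C7, S3, the methyl group and the changed group.

The geometries come from B3LYP-D3(BJ)/def2-SVP for both levels; which barrier is the lower is said only for gaps over 1.0 kcal/mol; electronic energy and the gas phase apply to every barrier here; the two barriers have the same kind of zero: the separated molecules.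

At B3LYP-D3(BJ)/def2-SVP one finds a barrier of 10.7 kcal/mol for the cyclopropyl member and of 7.6 kcal/mol for the methoxymethyl member; the gap is 3.1 kcal/mol, and the lower barrier is the methoxymethyl member's.

At B3LYP-D3(BJ)/def2-TZVP, the cyclopropyl member has a barrier of 15.2 kcal/mol and the methoxymethyl member one of 12.1 kcal/mol; between the two lies a gap of 3.1 kcal/mol, the methoxymethyl member being the lower.

Set against B3LYP-D3(BJ)/def2-SVP, B3LYP-D3(BJ)/def2-TZVP moves the cyclopropyl member's barrier by +4.5 kcal/mol and the methoxymethyl member's by +4.5 kcal/mol; the gap, the methoxymethyl member's barrier less the cyclopropyl member's, stays at -3.1 kcal/mol: unchanged to the tenth.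

With 80 pairs of 107 reactions of this class counted, the same change of level moves a barrier by 3.5 kcal/mol in the median and a pair's gap by 0.2 kcal/mol, sizes without sign; eight of ten gaps move by 0.5 kcal/mol or less; 57 of the pairs have a gap that is called at B3LYP-D3(BJ)/def2-SVP: at B3LYP-D3(BJ)/def2-TZVP the order is kept in 56 of these, turned round in none and too close to call in 1; the class's count takes in this pair too.

With a further pair of the class in view, the gap at B3LYP-D3(BJ)/def2-TZVP is estimated as the gap at B3LYP-D3(BJ)/def2-SVP, plus or minus 0.5 kcal/mol in eight cases of ten; a single barrier is another matter: its median move, 3.5 kcal/mol, is at least twice the gap's, 0.2 kcal/mol; these numbers are on the change of level alone, not on how true either level is.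

For this pair the gap's move is 0.0 kcal/mol: within the 0.5 kcal/mol that covers eight cases of ten; the pair's order holds: the methoxymethyl member has the lower barrier at B3LYP-D3(BJ)/def2-SVP and at B3LYP-D3(BJ)/def2-TZVP.

How often such an estimate holds was counted on some computed cases of the class; for further cases it may hold less often.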